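What happens to the atoms in this step, and how much does its barrier depend on the kind of calculation used?

Start with the groups on the structures as drawn, `C[Si](C)(C)[C:9](=[CH2:7])[CH-:2][N+:4]#[C:6]C>>C[Si](C)(C)[C:9]1=[CH:2][N:4]=[C:6](C)[CH2:7]1`: a trimethylsilyl group sits on C9 and a methyl group sits on C6. The step drawn here, read from left to right, is a 1,5-electrocyclisation of a C-vinyl nitrile ylide.

Now read the reactant, `[CH2:7]=[C:9]([CH-:2][N+:4]#[C:6]C)[Si](C)(C)C`, along its open chain of five atoms: C7, C9, C2, N4 and C6. C7 is a methylene end, with two hydrogens and a double bond to C9. C9 carries no hydrogen: its three neighbours are C7, C2 and the silicon of the trimethylsilyl group. C2 bears one hydrogen and the formal negative charge, and a single bond joins it to N4. N4 bears the formal positive charge and is joined to C6 by a triple bond. C6 has two neighbours, N4 and its methyl group. The two ends of the chain are therefore C7 and C6, and these are the atoms that have to meet.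

One bond forms in this step: C6-C7 is the new bond, and it joins the two ends of the chain. In the same step C9-C7 drops to a single bond, C2-C9 rises to a double bond, and C6-N4 drops to a double bond.

The product, `C[C:6]1=[N:4][CH:2]=[C:9]([Si](C)(C)C)[CH2:7]1`, has a new ring of five atoms and carries no formal charge. C7 is now a ring methylene between C9 and C6, the methyl group remains on C6, and the trimethylsilyl group remains on C9.

Geometries from B3LYP-D3(BJ)/def2-SVP; on them electronic energies in the gas phase, barriers from the reactant at its lowest located minimum. From M06-2X/def2-TZVP to ωB97M-V/def2-TZVP this step's barrier goes from 13.0 kcal/mol to 10.2 kcal/mol: by -2.8 kcal/mol. Eight of ten of the 66 steps of its class computed alike show a move between -3.2 kcal/mol and -2.6 kcal/mol, with a median of -2.8 kcal/mol: this step lies inside that span. A next step of this class computed alike: its barrier at M06-2X/def2-TZVP plus the class's median, give or take 0.4 kcal/mol, is what to expect at ωB97M-V/def2-TZVP: it held in eight of ten or more of these steps. For this step too the sum came within the allowance: 10.2 kcal/mol, 0.0 kcal/mol from its barrier at ωB97M-V/def2-TZVP; with nothing added the two barriers lie 2.8 kcal/mol apart; this step is one of the 66 steps counted.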